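Student: How close can somebody come to the transition state of this rearrangement when all they have is the drawing?

A forecaster was given exactly that test. It could see the reactant `CC(C)(C)O/[CH:8]=[CH:9]/[O:6][CH2:4]/[CH:7]=[CH:3]\C`, the product `CC(C)(C)O[C@@H:8]([C@@H:3](C)[CH:7]=[CH2:4])[CH:9]=[O:6]`, the list of bonds that change, the method and the medium. It saw no energy, no length and no bond order.

Begin with what the drawing tells anyone. C8-C3 forms and O6-C4 breaks. The six atoms C8, C9, O6, C4, C7 and C3 make up the ring of the transition state, and the shape asked about is the chair. The tert-butoxy group stands on C8 and a methyl group on C3. C9 ends as the carbon of an aldehyde, and C4 ends as the terminal carbon of a vinyl group.

Now the reasoning toward the guesses. The forecaster reasoned that the oxygen substituent on C8 would steady positive character developing in the ring and would bring the barrier below that of the unsubstituted ether. It thought that the methyl group on C3 would add some cost in the chair, but it expected the benefit of the alkoxy group to outweigh that cost. For the geometry, the forecaster expected the breaking of the carbon-oxygen bond to run somewhat in front of the making of the carbon-carbon bond. It reasoned that the alkoxy group would push the structure toward a more dissociative character, so that both distances should be stretched a little further. As for position, the forecaster argued that the energy released should pull the saddle point toward the reactant side, yet it judged that both bond changes would already be substantial, so it guessed a central transition state.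

Let us turn to the geometry of the optimised saddle point. For the new carbon-carbon bond it has a C8-C3 distance of 2.44 Å at the transition state, and the forecast of 2.28 Å for C8-C3 was 0.16 Å too short. The ether bond that opens is found with an O6-C4 distance of 1.99 Å. The forecast of 1.95 Å for O6-C4 was 0.04 Å too short, which counts as a hit.

How far have these two bonds come in electronic terms? A word on definitions: by bond order is meant the Wiberg bond order in the IAO basis, by charge the IAO charge, at B3LYP-D3(BJ)/def2-SVP. On that scale C8-C3 stands at 27% of its change in bond order at the transition state, while O6-C4 stands at 59% of its change in bond order. In the calculation the two forming and breaking bonds have made 43% of their change in bond order on average. On the position of the saddle point, the blind forecast that the transition state would be central holds: this is a central transition state.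

That leaves the height of the climb. The convention for energies: barriers are counted from the reactant at its lowest located minimum; unless something else is named they are given in electronic energy, in the gas phase, at ωB97M-V/def2-TZVP//B3LYP-D3(BJ)/def2-SVP. The chair saddle point stands at a barrier in electronic energy above the reactant at its lowest located minimum at ωB97M-V/def2-TZVP//B3LYP-D3(BJ)/def2-SVP in the gas phase that comes to 28.2 kcal/mol. Against that number, the blind forecast of 27.0 kcal/mol for the barrier in electronic energy above the reactant at its lowest located minimum at ωB97M-V/def2-TZVP//B3LYP-D3(BJ)/def2-SVP in the gas phase was 1.2 kcal/mol too low, which counts as a hit.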